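I start with the reactant, `[CH2:5]=[CH:3][O:8][CH2:9][C:4](=[CH2:7])c1cccc(C#N)c1`, and read what sits where. C4 carries the aryl ring with its cyano group. C4 is also double-bonded to the methylene C7 and single-bonded to the methylene C9. C9 hangs on the ether oxygen O8. O8 is bonded to C3, and C3 is double-bonded to the terminal methylene C5. So I have an allyl unit and a vinyl unit joined through oxygen.

Now the product, `C=C(CCC=O)c1cccc(C#N)c1`. I map the atoms with `N#Cc1cccc([C:4]([CH2:9][O:8][CH:3]=[CH2:5])=[CH2:7])c1>>N#Cc1cccc([C:4](=[CH2:9])[CH2:7][CH2:5][CH:3]=[O:8])c1`. C5-C7 forms. O8-C9 breaks. C3-O8 rises to a double bond, and that gives the aldehyde. C9-C4 rises to a double bond. C5-C3 drops to a single bond. C4-C7 drops to a single bond. The aryl group stays on C4 throughout.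

At the saddle point the reacting atoms form a ring of six atoms, and its shape is a chair. The saddle point and the minima on both sides were optimised at B3LYP-D3(BJ)/def2-SVP. All other levels are single points on those structures.

What do I still need to know? How high is the barrier at the level of the geometry? What does each other level do to that number?

The convention comes before any energy: what follows is electronic energy at B3LYP-D3(BJ)/def2-SVP in the gas phase wherever nothing else is named, with each barrier counted from the reactant at its lowest located minimum.

I take the shifts in order of the level names. In electronic energy in the gas phase, the change from B3LYP-D3(BJ)/def2-SVP to B3LYP-D3(BJ)/6-31G(d)//B3LYP-D3(BJ)/def2-SVP lowers the barrier, counted from the reactant at its lowest located minimum, by 2.0 kcal/mol. Next, in electronic energy in the gas phase, the change from B3LYP-D3(BJ)/def2-SVP to M06-2X/6-31G(d)//B3LYP-D3(BJ)/def2-SVP raises the barrier, counted from the reactant at its lowest located minimum, by 4.6 kcal/mol. Then in electronic energy in the gas phase, the change from B3LYP-D3(BJ)/def2-SVP to M06-2X/def2-TZVP//B3LYP-D3(BJ)/def2-SVP raises the barrier, counted from the reactant at its lowest located minimum, by 5.2 kcal/mol. After that, in electronic energy in the gas phase, the change from B3LYP-D3(BJ)/def2-SVP to ωB97X-D/6-311+G(d,p)//B3LYP-D3(BJ)/def2-SVP raises the barrier, counted from the reactant at its lowest located minimum, by 4.1 kcal/mol. For the remaining level, in electronic energy in the gas phase, the change from B3LYP-D3(BJ)/def2-SVP to ωB97X-D/def2-TZVP//B3LYP-D3(BJ)/def2-SVP raises the barrier, counted from the reactant at its lowest located minimum, by 4.9 kcal/mol.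

Now the barriers themselves, in the same order: keeping the structures of the saddle point and of the minima on both sides as B3LYP-D3(BJ)/def2-SVP gave them, the barrier in electronic energy above the reactant at its lowest located minimum in the gas phase is 25.9 kcal/mol at B3LYP-D3(BJ)/def2-SVP, 23.9 kcal/mol at B3LYP-D3(BJ)/6-31G(d), 30.4 kcal/mol at M06-2X/6-31G(d), 31.0 kcal/mol at M06-2X/def2-TZVP, 29.9 kcal/mol at ωB97X-D/6-311+G(d,p) and 30.8 kcal/mol at ωB97X-D/def2-TZVP.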